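`C=C[C:3]#[N+:6][O-:5].C/[N:8]=[CH:2]/CC(F)F>>C=C[C:3]1=[N:6][O:5][C@H:2](CC(F)F)[N:8]1C`

`FC(F)(F)[C:3]#[N+:6][O-:5].C/[N:8]=[CH:2]/CC(F)F>>C[N:8]1[C:3](C(F)(F)F)=[N:6][O:5][C@@H:2]1CC(F)F`

Taken from left to right as drawn, each of the two reactions is a 1,3-dipolar cycloaddition of a nitrile oxide to an imine.

The vinyl member and the trifluoromethyl member have the same imine on the left-hand side, with N8 doubly bonded to C2. Beside that imine stands in each case a nitrile oxide, whose atoms run C3, N6, O5, with a triple bond C3-N6, a positive formal charge on N6 and a negative one on O5. The right-hand side of each reaction is one molecule, a five-membered ring of the atoms C3, N6, O5, C2 and N8. That ring holds two bonds that the left-hand side lacks: C3-N8 forms, joining the nitrile oxide carbon to the imine nitrogen, and O5-C2 forms, joining the oxygen to the imine carbon. No bond is gone outright. N8-C2 drops to a single bond, and C3-N6, triple on the left-hand side, is a double bond on the right-hand side. The formal charges on N6 and O5 are absent from the ring. The one change from member to member is the group on C3: a vinyl group in the vinyl member, a trifluoromethyl group in the trifluoromethyl member. On the left-hand side that group stands directly on the nitrile oxide carbon; on the right-hand side it stands on the ring carbon C3, bonded to N6 and N8.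

Reaction energies are ranked with their signs, the more negative being the lower, and not ranked at 1.0 kcal/mol or less apart; one definition serves both members: right-hand side less left-hand side, taken between the separate, relaxed molecules of the two sides; only the kind of energy changes; level and medium stay B3LYP-D3(BJ)/def2-SVP and the gas phase; the four numbers rest on the structures optimised at B3LYP-D3(BJ)/def2-SVP, on which the harmonic frequencies are computed at the same level; free energy is meant at 298.15 K, with each molecule as an ideal gas at 1 atm; both reactions join two molecules into one; the entropy lost with the free motion of two molecules enters only the free energy, with a plus sign.

The vinyl member has a reaction energy of -40.1 kcal/mol in electronic energy, the trifluoromethyl member one of -45.8 kcal/mol; the two differ by 5.7 kcal/mol, with the trifluoromethyl member the lower.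

In free energy the vinyl member shows a reaction energy of -22.1 kcal/mol, the trifluoromethyl member one of -26.7 kcal/mol: the trifluoromethyl member is lower in reaction energy by 4.6 kcal/mol.

Run the trifluoromethyl member's reaction forwards and the vinyl member's backwards, on paper: the energy of that exchange is the trifluoromethyl member's reaction energy less the vinyl member's.

The vinyl member's reaction energy shifts by +18.0 kcal/mol between electronic energy and free energy; the trifluoromethyl member's shifts by +19.1 kcal/mol; that takes the difference from -5.7 kcal/mol to -4.6 kcal/mol: a change of 1.1 kcal/mol.

From 67 reactions of this class 81 pairs were formed and counted: the median shift of a reaction energy is 17.3 kcal/mol in size, the median change of a difference 0.8 kcal/mol; eight in ten differences change by 1.7 kcal/mol or less; a lower member can be named in electronic energy in 67 pairs: in free energy the same member is lower in 58, the other in none, and the call is too close in 9; the pairs counted for the class include this pair.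

If a pair is a new one of this class, take the difference as it stands in electronic energy and use that value in free energy: eight pairs out of ten stay within 1.7 kcal/mol; the ranking is kept in 58 of 67 ranked pairs; for a single reaction energy the median shift is 17.3 kcal/mol: at least twice a difference's 0.8 kcal/mol; the 1.7 kcal/mol reflects how the differences scatter, not how accurate the harmonic treatment is.

Held against that rule, this pair's difference changes by 1.1 kcal/mol, within the rule's 1.7 kcal/mol; in electronic energy as in free energy, the lower reaction energy belongs to the trifluoromethyl member.

How often such an estimate holds was counted on some computed cases of the class; for further cases it may hold less often.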